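The forecaster saw the structures of the two partners, the bonds that change, the level and the medium, and it saw no number of the calculation. The step as drawn is `c12[c:9]([Cl:4])nc(C)nc1n(-c1cc(N(C)C)ccc1)c(OC(Oc1ccccc1)=O)n2.c1ccc[n-:8]1>>C(=O)(Oc1n(c2c([c:9](-[n:8]3cccc3)nc(n2)C)n1)-c1cc(ccc1)N(C)C)Oc1ccccc1.[Cl-:4]`. The step is an attack by an anionic nucleophile on an aromatic carbon that bears a halogen. The substrate carries Cl4 on C9, a carbon of its six-membered ring, and that ring holds two nitrogen atoms. The fused five-membered ring bears a carbonate group and an aryl group with a dimethylamino substituent. The pyrrolide is a five-membered ring with the formal negative charge on N8. Between the two sides C9-N8 forms and C9-Cl4 breaks, and chloride appears as the second product.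

The forecaster reasoned that C9 should be strongly activated by the ring nitrogens. It argued that these atoms and the fused imidazole nitrogen could take up the negative charge, but it was mistaken about the imidazole nitrogen, which pulls inductively and cannot take the charge by resonance. The carbonate was thought to add a little more pull. The forecaster assumed that a naked anion and a chloride leaving group would give one transition state with at most a very shallow addition intermediate. At that transition state the C9-Cl4 bond should be clearly stretched, since chloride is a good leaving group. The C9-N8 bond should be substantially formed and remain longer than a normal single bond. The forecaster expected attraction between anion and substrate to raise the apparent barrier somewhat. It reasoned that the activated ring and the release of chloride should offset this.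

A neural network potential named OrbMol v2 gave the energies and structures. Throughout, barriers count from the complex of the two partners, in gas-phase electronic energy. The step faces a 14.9 kcal/mol barrier. The blind forecast of 9.0 kcal/mol for the barrier proved 5.9 kcal/mol too low. Next comes a reaction energy that comes to -34.5 kcal/mol from start to end of the path, where the products lie together as one complex. A single arrangement and conformer of the partners was followed, and a lower one is not ruled out.

Charges and Wiberg bond orders are those of GFN2-xTB. The calculation finds C9-N8 with a bond order of 0.37 at the saddle point and C9-Cl4 with a bond order of 0.94. For the new bond, the optimised structures give a C9-N8 separation of 1.40 Å at the path's end and C9-N8 measuring 2.06 Å in the transition structure. The guess of 1.87 Å for C9-N8 proved 0.19 Å too short. For the bond that breaks, they give C9-Cl4 of length 1.74 Å at the path's reactant end and C9-Cl4 measuring 1.75 Å in the transition structure. The guess of 2.00 Å for C9-Cl4 was 0.25 Å too long. The potential was fitted to ωB97M-V with def2-TZVPD. To match DFT on like steps, the energy of the saddle point was lowered by three tenths of a kcal/mol.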